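We start at the reactant end of the path, with both molecules on the board and the whole change written out: `CC[C:4](C(=O)OC)=[N+:2]=[N-:9].C[C:8]#[CH:1]>>CC[C@@:4]1(C(=O)OC)[N:2]=[N:9][CH:1]=[C:8]1C`. On the left we have `CC[C:4](C(=O)OC)=[N+:2]=[N-:9]`. Its C4 carries an ethyl group and the ester group, and it is joined to N2, which is joined in turn to N9; N2 bears the positive formal charge and N9 the negative one. On the right we have `C[C:8]#[CH:1]`, where C8 carries a methyl group and C1 carries a hydrogen, with a triple bond between them.

As drawn, from left to right, this step is a 1,3-dipolar cycloaddition of a diazo compound to an alkyne.

Now we count what has to change from one side of the arrow to the other. Two new bonds form, C4-C8 and N9-C1. They link the two molecules at both ends, so a ring closes, and in the drawing on the right it has five members: C4, N2, N9, C1 and C8. C4-N2 drops to a single bond, and C8-C1 goes from a triple to a double bond, while C4 ends up as a ring carbon with four single bonds.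

We fix our terms at this point. The level is B3LYP-D3(BJ)/def2-SVP in the gas phase and the energies are given in electronic energy, unless something else is named; a barrier is counted from the complex of the two partners. By bond order is meant the Wiberg bond order in the IAO basis. We place ourselves on the path by per cent of the stretch in which these bonds change.

With our eyes on C4-C8 and N9-C1, the point at 26% of the stretch of the path in which the bonds change has an electronic energy at B3LYP-D3(BJ)/def2-SVP in the gas phase of 20.2 kcal/mol above the complex of the two partners, with 2.40 Å for C4-C8 (bond order 0.18), 2.27 Å for N9-C1 (0.22).

Where does the transition state lie? The transition state comes at 35% of the stretch of the path in which the bonds change. At that saddle point the calculation has a 21.4 kcal/mol barrier in electronic energy above the complex of the two partners at B3LYP-D3(BJ)/def2-SVP in the gas phase. Right beside it we set a 23.8 kcal/mol barrier in electronic energy above the complex of the two partners at ωB97M-V/def2-TZVP//B3LYP-D3(BJ)/def2-SVP in the gas phase.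

How far have the two forming bonds come at this saddle point? The two forming bonds have made 29% of their change in bond order at the transition state, on average: by that measure (under 40% early, over 60% late) it is early; where it lies on the way, in per cent of the stretch, is another measure.

We turn to the order of events on the board. Do C4-C8 and N9-C1 change together, or one after the other? Along the path C4-C8 and N9-C1 change together. Bond by bond, C4-C8 has made half of its change by 51% of the stretch of the path in which the bonds change, and N9-C1 has made half of its change by 52% of that stretch. The path has a single stage.

We stay with C4 and C8, and with N9 and C1, at our next stop on the path: the point at 52% of the stretch of the path in which the bonds change has an electronic energy at B3LYP-D3(BJ)/def2-SVP in the gas phase of 16.5 kcal/mol above the complex of the two partners, with 2.11 Å for C4-C8 (bond order 0.51), 1.99 Å for N9-C1 (0.56).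

At 52% of that stretch the path is not yet at its end: the energy there lies 55.4 kcal/mol above the minimum at the product end of the path. The step as a whole carries a -38.9 kcal/mol reaction energy in electronic energy between the minima at the two ends of the path at B3LYP-D3(BJ)/def2-SVP in the gas phase.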